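`Clc1cccc([C@@H:5]([CH:3]=[CH2:8])[S:6][C:2]#[N:1])c1`

Six atoms make up the ring in which the bonds change, N1, C2, S6, C5, C3 and C8, in the step `Clc1cccc([C@@H:5]([CH:3]=[CH2:8])[S:6][C:2]#[N:1])c1>>Clc1cccc(/[CH:5]=[CH:3]\[CH2:8][N:1]=[C:2]=[S:6])c1`. The step drawn here, read from left to right, is a [3,3]-sigmatropic rearrangement of an allylic cyanate or thiocyanate to an isocyanate or isothiocyanate. Walk round the ring on the left-hand structure. S6 sits on C5, the carbon that also carries the chlorophenyl ring, and C5 is joined to the vinyl group, C3 and C8. S6 also holds the cyano group, C2 and N1. On the right, N1 is bonded to C8 and S6 has parted from C5. So N1-C8 forms and S6-C5 breaks. Along the way, C2-S6 rises to a double bond and C5-C3 rises to a double bond, while C3-C8 drops to a single bond. N1-C2, drawn triple on the left, is drawn double on the right.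

Anyone weighing up this compound has plain questions. How high is the pass between the two ends? From which point is that height counted? How far does the figure move when the same structures go to another level of theory, or when a solvent is put around them?

A figure needs its terms stated: energies are given in electronic energy at ωB97M-V/def2-TZVP//B3LYP-D3(BJ)/def2-SVP in the gas phase, unless something else is named, and a barrier is counted from the reactant at its lowest located minimum. The calculation arrives at a barrier of 25.6 kcal/mol in electronic energy above the reactant at its lowest located minimum at ωB97M-V/def2-TZVP//B3LYP-D3(BJ)/def2-SVP in the gas phase.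

One molecule goes in, so there are no separated partners to count from. The minimum at the reactant end of the path is a starting point of its own. Counting from there, the saddle point carries a barrier of 25.6 kcal/mol in electronic energy above the minimum at the reactant end of the path at ωB97M-V/def2-TZVP//B3LYP-D3(BJ)/def2-SVP in the gas phase.

Now the same structures at other levels. One set of structures, the saddle point and the minima on both sides as optimised at B3LYP-D3(BJ)/def2-SVP, gives a barrier in electronic energy above the reactant at its lowest located minimum in the gas phase of 15.3 kcal/mol at B3LYP-D3(BJ)/def2-SVP, 14.2 kcal/mol at B3LYP-D3(BJ)/6-31G(d), 16.1 kcal/mol at B3LYP-D3(BJ)/def2-TZVP, 24.4 kcal/mol at M06-2X/def2-TZVP and 25.6 kcal/mol at ωB97M-V/def2-TZVP. Each of these can be set against the level that produced the geometries. In electronic energy in the gas phase, the change from B3LYP-D3(BJ)/def2-SVP to B3LYP-D3(BJ)/6-31G(d)//B3LYP-D3(BJ)/def2-SVP lowers the barrier, counted from the reactant at its lowest located minimum, by 1.1 kcal/mol. Next, in electronic energy in the gas phase, the change from B3LYP-D3(BJ)/def2-SVP to B3LYP-D3(BJ)/def2-TZVP//B3LYP-D3(BJ)/def2-SVP moves the barrier, counted from the reactant at its lowest located minimum, by 0.8 kcal/mol, which counts as about the same. A different functional enters in the third comparison: in electronic energy in the gas phase, the change from B3LYP-D3(BJ)/def2-SVP to M06-2X/def2-TZVP//B3LYP-D3(BJ)/def2-SVP raises the barrier, counted from the reactant at its lowest located minimum, by 9.1 kcal/mol.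

Last come the surroundings of the molecule. Going from the gas phase to a conductor-like polarizable continuum model of acetonitrile at B3LYP-D3(BJ)/def2-SVP, in electronic energy, moves the barrier, counted from the reactant at its lowest located minimum, by 0.4 kcal/mol, which counts as about the same. Then going from the gas phase to the SMD (solvation model based on density) continuum model of acetonitrile at B3LYP-D3(BJ)/def2-SVP, in electronic energy, lowers the barrier, counted from the reactant at its lowest located minimum, by 1.8 kcal/mol. The other solvent comes next. Going from the gas phase to a conductor-like polarizable continuum model of toluene at B3LYP-D3(BJ)/def2-SVP, in electronic energy, moves the barrier, counted from the reactant at its lowest located minimum, by 0.2 kcal/mol, which counts as about the same. Then going from the gas phase to the SMD (solvation model based on density) continuum model of toluene at B3LYP-D3(BJ)/def2-SVP, in electronic energy, lowers the barrier, counted from the reactant at its lowest located minimum, by 1.5 kcal/mol.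

Where does the step lead? The step shows a reaction energy of -14.9 kcal/mol in electronic energy between the minima at the two ends of the path at B3LYP-D3(BJ)/def2-SVP in the gas phase. The path shows a reaction energy of -6.3 kcal/mol in electronic energy between the minima at the two ends of the path at ωB97M-V/def2-TZVP//B3LYP-D3(BJ)/def2-SVP in the gas phase.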